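`C/[C:3](O)=[C:1](/C)[NH:6][CH:7]=O`

A: Begin with the ring in which the bonds change. At the saddle point the reacting atoms C1, C3, C7 and N6 form a ring of four atoms.

B: Show me the structures, then.

A: The reactant is `C/[C:3](O)=[C:1](/C)[NH:6][CH:7]=O`. N6 carries the formyl carbon C7 and is joined to C1, and C1 is double-bonded to C3, the carbon that bears the hydroxyl group and a methyl group. The product is `[H]/[N:6]=[C:1](\C)[C:3](C)(O)[CH:7]=O`.

B: So the formyl group leaves nitrogen and arrives on carbon.

A: Yes. C3-C7 forms and N6-C7 breaks. N6-C1 rises to a double bond, and C3-C1 drops to a single bond. N6 keeps its hydrogen, so the product is an imine beside a carbon that holds methyl, hydroxyl and formyl groups.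

B: One bond forms and one breaks, all in the same step. Where were the geometries found?

A: The saddle point and the minima on both sides were optimised at B3LYP-D3(BJ)/def2-SVP in the gas phase. Every other level is a single point on those geometries.

B: Then the questions are plain. How high is the barrier at the level of the geometries? What do the other two levels give for it? What does the dispersion term do to it? And before any number, what is the convention?

A: Throughout, barriers are counted from the minimum at the reactant end of the path; unless something else is named they are given in electronic energy, in the gas phase, at B3LYP-D3(BJ)/def2-SVP.

B: Good. The barriers, one level after another.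

A: For this formyl shift, with the saddle point and the minima on both sides kept as optimised at B3LYP-D3(BJ)/def2-SVP, the barrier in electronic energy above the minimum at the reactant end of the path in the gas phase comes to 60.7 kcal/mol at B3LYP-D3(BJ)/def2-SVP, 60.8 kcal/mol at B3LYP/def2-SVP and 62.6 kcal/mol at M06-2X/def2-TZVP.

B: And the reaction energy, from the reactant minimum to the imine?

A: At the level of the geometries the calculation gives a reaction energy in electronic energy between the minima at the two ends of the path at B3LYP-D3(BJ)/def2-SVP in the gas phase that comes to 11.1 kcal/mol. With the dispersion term left out there is a reaction energy in electronic energy between the minima at the two ends of the path at B3LYP/def2-SVP//B3LYP-D3(BJ)/def2-SVP in the gas phase that comes to 11.7 kcal/mol. The third level yields a reaction energy in electronic energy between the minima at the two ends of the path at M06-2X/def2-TZVP//B3LYP-D3(BJ)/def2-SVP in the gas phase that comes to 8.5 kcal/mol.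

B: Now the shifts in the barrier against the level of the geometries, in that same order. The dispersion term?

A: At B3LYP-D3(BJ)/def2-SVP, in electronic energy, the D3(BJ) dispersion term moves the barrier, counted from the minimum at the reactant end of the path, by 0.1 kcal/mol, which counts as about the same.

B: And the third level?

A: Here, in electronic energy in the gas phase, the change from B3LYP-D3(BJ)/def2-SVP to M06-2X/def2-TZVP//B3LYP-D3(BJ)/def2-SVP raises the barrier, counted from the minimum at the reactant end of the path, by 1.9 kcal/mol.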